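`C[C:11](=O)[CH:10](C)[C:14](=O)[NH2:13]>>C[CH:10]=[C:14]=O.C[C:11](=O)[NH2:13]` is the first reaction, and `[H]/[N:7]=[CH:5]/[CH:3](C)[CH2:4][CH:12](O)O>>O[C:12](O)=[CH2:4].C/[CH:3]=[CH:5]\[NH2:7]` is the second reaction.

What goes into the first reaction is one open chain, `C[C:11](=O)[CH:10](C)[C:14](=O)[NH2:13]`. Its middle carbon, C10, carries one hydrogen and a methyl group, and it is joined to two carbonyl carbons. One of them, C11, bears a methyl group and is a ketone. The other, C14, bears the amino nitrogen N13 with its two hydrogens and is a primary amide. The molecule is a keto amide with both carbonyl groups on the same carbon.

Two bonds break and one forms. C10-C11 breaks, and the acetyl group comes off the middle carbon. C14-N13 breaks, and the amino group comes off the amide carbonyl. C11-N13 forms, and the same amino group is set on the former ketone carbon. C10-C14, drawn single at the start, rises to a double bond. The reacting atoms C10, C11, N13 and C14 close a ring of four atoms at the saddle point.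

Two molecules come out. `C[CH:10]=[C:14]=O` is a ketene: C10 keeps its hydrogen and its methyl group, and C14 now stands between two double bonds, one to C10 and one to oxygen. `C[C:11](=O)[NH2:13]` is a new primary amide, in which C11 holds its methyl group, its oxygen and N13. The amino group has changed carbonyl carbons and has taken both of its hydrogens along. All nine bonds to hydrogen of the keto amide are found again in the products, each between the same two atoms.

Each barrier is counted from the minimum at the reactant end of the path; all stand at ωB97M-V/def2-TZVP on geometries from B3LYP-D3(BJ)/def2-SVP in the gas phase. Temperature 298.15 K; zero-point and thermal terms from a frequency calculation at B3LYP-D3(BJ)/def2-SVP. The first reaction's barrier in kcal/mol: electronic energy 63.8; with zero-point energy 62.3; enthalpy 61.8; free energy (harmonic, 1 atm) 63.5; free energy (low modes after Grimme, 1 M) 62.9.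

What goes into the second reaction is again one open chain, `[H]/[N:7]=[CH:5]/[CH:3](C)[CH2:4][CH:12](O)O`. At one end stands an imine: N7 carries one hydrogen and is doubly bonded to C5. C5 is joined to C3, which bears a methyl group and one hydrogen. Then comes the methylene carbon C4, and at the other end C12, which carries two hydroxy groups and the hydrogen H12. The molecule is an imine diol with both hydroxy groups on the same carbon.

Here too two bonds break and one forms. H12-C12 breaks and N7-H12 forms: the hydrogen leaves the carbon of the diol and arrives at the imine nitrogen. C3-C4 breaks and parts the chain in the middle. Three bonds change their order in the drawings. C12-C4 rises to a double bond, C5-C3 rises to a double bond, and N7-C5 drops to a single bond. The reacting atoms N7, C5, C3, C4, C12 and H12 close a ring of six atoms at the saddle point.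

Two molecules come out again. `O[C:12](O)=[CH2:4]` is an alkene whose carbon C12 still holds both hydroxy groups and whose other carbon is the former methylene C4. `C/[CH:3]=[CH:5]\[NH2:7]` is an enamine: N7 is now an amino nitrogen with two hydrogens, one of them the former H12, and the double bond lies between C5 and C3. Eleven bonds to hydrogen go in and eleven come out, and one of them has changed its partner from carbon to nitrogen.

The second reaction's barrier in kcal/mol: electronic energy 65.7; with zero-point energy 61.4; enthalpy 61.2; free energy (harmonic, 1 atm) 62.2; free energy (low modes after Grimme, 1 M) 61.7. From 1 atm to 1 M neither free-energy barrier moves: in each reaction one species becomes one saddle point. Apart from the standard state, the last step moves the first reaction's barrier by -0.6 and the second's by -0.5 kcal/mol: the low modes' treatment after Grimme.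

Read off the two drawings, one or more of the bonds that form or break in the second reaction end at a hydrogen atom, in the first reaction none does; both start from one molecule and end as more than one.

The drawings show other likenesses. Each chain is parted at a carbon-carbon bond, each nitrogen receives one new bond, and each pair of products holds a carbon-carbon double bond that is new. Each starting molecule carries one nitrogen and two oxygens.

The drawings show differences too. The nitrogen is an amide nitrogen in the keto amide and an imine nitrogen in the imine diol. The oxygens are carbonyl oxygens in one chain and hydroxy oxygens in the other. What the nitrogen receives is a carbon in the amino shift and a hydrogen in the hydrogen shift. The reacting atoms close a ring of four in one case and a ring of six in the other.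

Placing the amino shift among its own kind, among the 2,894 reactions from one molecule with no hydrogen among the atoms whose bonds form or break, whose changing bonds close a ring of four, the zero-point step has a median of -1.9 and its first and last tenth at -3.3 and -0.8 kcal/mol: the first reaction's, -1.5 kcal/mol, lies between these two tenths. In the transfer of hydrogen from carbon to nitrogen, -4.3 kcal/mol is the second reaction's zero-point step; the 624 reactions from one molecule, where a hydrogen goes from carbon to nitrogen, have a median of -3.9, with the first tenth at -4.9 and the last at -3.1 kcal/mol: it lies between the two tenths.

With the amino shift and the hydrogen shift set side by side, adding zero-point energy moves the second reaction's barrier by -4.3 and the first reaction's by -1.5 kcal/mol: the second reaction's step is the lower by 2.8 kcal/mol. Counted off the drawings, the bonds to hydrogen are nine in the keto amide and eleven in the imine diol; the first reaction has nine modes above 2,500 cm-1 in the reactant and nine at the saddle point; the second has eleven and ten; in both the first count equals the number of bonds to hydrogen atoms. Nine bonds to hydrogen kept on one side, one of eleven given up on the other: of the two zero-point steps the modes above 2,500 cm-1 give -0.3 in the first reaction and -3.5 kcal/mol in the second, 3.2 kcal/mol apart, the lower in the second reaction; all other modes together give -1.2 in the first and -0.8 kcal/mol in the second. Hydrogen changes hands in one reaction of the pair, and as in 78 of 100 pairs of this kind, the reaction with a hydrogen among the atoms whose bonds form or break has the lower zero-point step. The modes above 2,500 cm-1 are the stretches of the bonds to hydrogen; in the second reaction the hydrogen whose bond breaks has no such stretch at the saddle point, and that stretch's zero-point energy comes off the barrier.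

Keto amide against imine diol: in electronic energy the second reaction's barrier is the higher by 1.9 kcal/mol; in free energy (low modes after Grimme, 1 M) the first reaction's is, by 1.2 kcal/mol: the order has turned round.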